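`C[SiH:1](C)[CH2:2][CH:5]=[O:9]>>C[SiH:1](C)[O:9][CH:5]=[CH2:2]`

`C[SiH:1](C)[CH2:2][C:5](c1ccoc1)=[O:9]>>C[SiH:1](C)[O:9][C:5](c1ccoc1)=[CH2:2]`

Read from left to right, both reactions drawn here are of one class: each is a 1,3-shift of a silyl group from carbon to oxygen.

The two structures differ at a single position: C5 carries a hydrogen atom in the hydrogen member and a 3-furyl group in the 3-furyl member. The furan ring of that group has five members, one of them oxygen, and it is joined to C5 through a ring carbon that is not bonded to this oxygen. The remainder of the drawing is common to both. Each reactant has a dimethylsilyl group, in which Si1 bears two methyl groups and one hydrogen atom, attached to the methylene carbon C2. C2 is bonded to the carbonyl carbon C5, and C5 is double-bonded to O9. The hydrogen member starts from an aldehyde, the 3-furyl member from a ketone. In both members, the Si1-O9 bond forms and the Si1-C2 bond breaks. C5-O9 drops to a single bond, and C2-C5 rises to a double bond. C5 is an end of neither the bond that forms nor the bond that breaks; it stands next to O9 and to C2, one atom from each. Both products are silyl enol ethers: Si1 is bonded to O9, O9 to C5, and C2 is a terminal methylene carbon.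

No lower barrier is named where the two lie within 1.0 kcal/mol; the zero of both barriers is the reactant at its lowest located minimum; the numbers compared are electronic energies in the gas phase; each structure is the one optimised at B3LYP-D3(BJ)/def2-SVP, whatever the level of its energy. At M06-2X/def2-TZVP the calculation gives 32.4 kcal/mol for the hydrogen member and 29.1 kcal/mol for the 3-furyl member; the 3-furyl member's is the lower by 3.3 kcal/mol. The barriers at ωB97M-V/def2-TZVP are 31.8 kcal/mol for the hydrogen member and 28.5 kcal/mol for the 3-furyl member: the two lie 3.3 kcal/mol apart, and the 3-furyl member has the lower barrier. The hydrogen member's barrier moves by -0.6 kcal/mol from M06-2X/def2-TZVP to ωB97M-V/def2-TZVP, the 3-furyl member's by -0.6 kcal/mol; the gap, the 3-furyl member's barrier less the hydrogen member's, stays at -3.3 kcal/mol: unchanged to the tenth. For the 196 pairs counted in this class, which 185 reactions make up, the median size of a barrier's move is 0.6 kcal/mol, that of a gap's move 0.2 kcal/mol; 0.5 kcal/mol or less is the move of eight gaps in ten; the order that is called at M06-2X/def2-TZVP, in 126 pairs, stands at ωB97M-V/def2-TZVP in 118, is turned round in none and is too close to call in 8; the count takes in this pair too. Should a further pair of this class come up, the gap at ωB97M-V/def2-TZVP is usually found within 0.5 kcal/mol of the gap at M06-2X/def2-TZVP; the barriers themselves move at least twice as far: 0.6 kcal/mol in the median against 0.2 kcal/mol; these numbers leave aside how near either level comes to the truth. This pair's own move of the gap, 0.0 kcal/mol, lies within the 0.5 kcal/mol that covers eight cases of ten; the 3-furyl member has the lower barrier at M06-2X/def2-TZVP and at ωB97M-V/def2-TZVP alike: the order holds.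

How often such an estimate holds was counted on some computed cases of the class; for further cases it may hold less often.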